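Start with what is drawn. The reactant `OCC[C@@H:8]1[O:3][CH2:7]1` is an epoxide: a three-membered ring of C8, O3 and C7. C8 carries a two-carbon chain that ends in a hydroxyl group; C7 is the unsubstituted methylene end of the ring, and H7 is one of its hydrogens. The product `OCC[CH2:8][O+:3]=[CH-:7]` is an open chain. O3 is still bonded to C8 and to C7, but it now bears a formal positive charge, and C7, left with a single hydrogen, bears a formal negative charge.

The bond changes can be read off the two drawings. The ring bond C8-C7 breaks. The bond C7-H7 breaks as well, and the new bond C8-H7 forms, so the hydrogen moves from one ring carbon to its neighbour. The bond C7-O3 rises to a double bond. The hydroxyl group and its chain are drawn alike on both sides. At the saddle point three of the four named atoms form a ring, and one of the changing bonds lies outside it.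

How high is the climb for a step that opens the ring between its two carbons and ends in a charge-separated chain? And how does that number depend on the level chosen? A word on conventions comes before any energy: what follows is electronic energy at B3LYP-D3(BJ)/def2-SVP in the gas phase wherever nothing else is named, with each barrier counted from the minimum at the reactant end of the path.

For the barrier itself, with the saddle point and the minima on both sides kept as optimised at B3LYP-D3(BJ)/def2-SVP, the barrier in electronic energy above the minimum at the reactant end of the path in the gas phase comes to 80.6 kcal/mol at B3LYP-D3(BJ)/def2-SVP, 80.0 kcal/mol at M06-2X/def2-TZVP and 78.3 kcal/mol at ωB97M-V/def2-TZVP. At the geometry's own level the product end of the path comes with a 47.2 kcal/mol reaction energy in electronic energy between the minima at the two ends of the path at B3LYP-D3(BJ)/def2-SVP in the gas phase.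

Now the other levels, one by one. For the barrier, set against B3LYP-D3(BJ)/def2-SVP, M06-2X/def2-TZVP//B3LYP-D3(BJ)/def2-SVP moves the barrier, counted from the minimum at the reactant end of the path, by 0.6 kcal/mol, which counts as about the same, both in electronic energy in the gas phase. The same single points yield a 50.3 kcal/mol reaction energy in electronic energy between the minima at the two ends of the path at M06-2X/def2-TZVP//B3LYP-D3(BJ)/def2-SVP in the gas phase. Turning to the remaining level, set against B3LYP-D3(BJ)/def2-SVP, ωB97M-V/def2-TZVP//B3LYP-D3(BJ)/def2-SVP lowers the barrier, counted from the minimum at the reactant end of the path, by 2.3 kcal/mol, both in electronic energy in the gas phase. For the product end this level returns a 47.6 kcal/mol reaction energy in electronic energy between the minima at the two ends of the path at ωB97M-V/def2-TZVP//B3LYP-D3(BJ)/def2-SVP in the gas phase.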